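Which bonds change when the sulfenic acid adds across the alkyne, and in what order?

Good question; the drawing answers part of it, and the calculation answers the rest. Start at the reactant end of the path, with the structures as drawn. The reaction is `C[C:3]#[CH:1].c1cncc([S:2][OH:5])c1>>C[C:3](=[CH2:1])[S@@:2](c1cccnc1)=[O:5]`. As drawn, from left to right, this step is a syn addition of a sulfenic acid to an alkyne over five centres, giving the vinyl sulfoxide.

Take the left side of the arrow. The alkyne partner is `[CH:1]#[C:3]C`: C1 is its terminal carbon and carries one hydrogen, and C3 is the inner carbon and carries the methyl group. The other partner is `[OH:5][S:2]c1cccnc1`: S2 is bonded to a carbon of the pyridine ring and to O5, and O5 is bonded to H5.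

Now take the right side. The former H5 is bonded to C1, which now carries two hydrogens. C3 is bonded to S2, and S2 has three neighbours: C3, the ring carbon and O5. C1-C3 is drawn triple on the left and double on the right, and S2-O5 is drawn single on the left and double on the right. So two bonds form, C1-H5 and C3-S2, and one breaks, O5-H5. The methyl group and the pyridine ring stand on both sides of the arrow unchanged. The five atoms to watch are C1, C3, S2, O5 and H5.

Two conventions come next. Energies are given in electronic energy at B3LYP-D3(BJ)/def2-SVP in the gas phase and a barrier is counted from the complex of the two partners, unless something else is named. Also, the bond orders are of Wiberg's kind, in the IAO basis.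

Begin with the distances from H5 to O5 and to C1, and from C3 to S2. In the calculation, the point at 24% of the stretch of the path in which the bonds change has an electronic energy at B3LYP-D3(BJ)/def2-SVP in the gas phase of 11.9 kcal/mol above the complex of the two partners, with 1.69 Å for C1-H5 (bond order 0.14), 2.59 Å for C3-S2 (0.13), 1.02 Å for O5-H5 (0.71).

Where does the transition state lie? 44% of the stretch of the path in which the bonds change lies before the transition state. The computed climb to it is a barrier that comes to 17.0 kcal/mol above the complex of the two partners, in electronic energy at B3LYP-D3(BJ)/def2-SVP in the gas phase. Beside it stands a barrier that comes to 20.8 kcal/mol above the complex of the two partners, in electronic energy at ωB97M-V/def2-TZVP//B3LYP-D3(BJ)/def2-SVP in the gas phase.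

How far along are the bonds at the transition state? Early or late is judged here by the bond orders: on average the three forming and breaking bonds have come 42% of their way at the transition state (early under 40%, late over 60%), which makes it central; the place on the way, in per cent of the stretch, is a second measure.

Now to your question on the order. Do O5-H5 and C1-H5 change together or one after the other? Along the path O5-H5 and C1-H5 change together. And how do C1-H5 and C3-S2 stand at the transition state? At the transition state, C1-H5 and C3-S2 are about equally far along. Bond by bond, O5-H5 is half changed at 45% of the stretch of the path in which the bonds change; C1-H5 is half changed at 46% of that stretch; C3-S2 is half changed at 50% of that stretch.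

Look again at H5, and at the distance from C3 to S2. Then the point at 50% of the stretch of the path in which the bonds change has an electronic energy at B3LYP-D3(BJ)/def2-SVP in the gas phase of 14.9 kcal/mol above the complex of the two partners, with 1.21 Å for C1-H5 (bond order 0.63), 2.43 Å for C3-S2 (0.43), 1.41 Å for O5-H5 (0.27).

At 50% of that stretch the path is not yet at its end: the energy there lies 29.0 kcal/mol above the minimum at the product end of the path. The calculation gives the step a reaction energy that comes to -14.1 kcal/mol between the minima at the two ends of the path, in electronic energy at B3LYP-D3(BJ)/def2-SVP in the gas phase. Oxidised sulfur needs a larger basis than def2-SVP. With the geometries unchanged, a better level, ωB97M-V/def2-TZVP, gives this step a reaction energy of -21.2 kcal/mol.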